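The forecaster saw the structures of the two molecules, the level, the medium and the bonds that change; it saw no number of the calculation. What lay before it is this reaction: `N#CC[N:4]=[N+:9]=[N-:6].N#C[C:7](C#N)=[CH2:1]>>N#CC[N:4]1[N:9]=[N:6][CH2:1][C:7]1(C#N)C#N`. As drawn, from left to right, this step is a 1,3-dipolar cycloaddition of an azide to an alkene. Partner A is `N#CC[N:4]=[N+:9]=[N-:6]`, which bears N4, N6 and N9, and partner B is `[CH2:1]=[C:7](C#N)C#N`, which bears C1 and C7.

The drawing alone settles a good deal. N4 carries the cyanomethyl group, N9 is the central nitrogen of the azide and N6 is its terminal nitrogen. In partner B, C7 bears two cyano groups and C1 is the methylene end of the double bond. Two bonds form, N4-C7 and N6-C1, and they close a five-membered ring. In that ring as drawn, N4-N9 drops to a single bond and C7-C1 drops to a single bond.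

The forecaster reasoned that the two cyano groups on C7 would make C1 strongly electrophilic. The forecaster mistook N6 for the nucleophilic end, which in an azide is the substituted nitrogen, here N4, and expected N6 to donate into C1. The forecaster concluded that N6-C1 would be the shorter of the two forming bonds at the transition state and that N4-C7 would be the longer. The forecaster argued that the step would be strongly exothermic since two pi bonds would become two sigma bonds. The transition state should therefore come early on the path. The forecaster expected the two cyano groups to bring the electronic barrier well below that of an unactivated alkene.

The calculation locates a transition state with a single imaginary frequency of 446i cm-1. Along the path the bonds change in one stage. How far apart do the reacting atoms stand at this saddle point? The optimised structure has N4-C7 measuring 2.23 Å at the transition state; the forecast of 2.45 Å for N4-C7 proved 0.22 Å too long. The other forming bond appears as N6-C1 measuring 1.89 Å. The forecast of 2.08 Å for N6-C1 proved 0.19 Å too long. The finished ring has N4-C7 measuring 1.47 Å at the product end of the path and N6-C1 measuring 1.47 Å.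

By bond order is meant the Wiberg bond order in the IAO basis, by charge the IAO charge, at B3LYP-D3(BJ)/def2-SVP. How far have the bonds changed at the saddle point? Between the atoms of the new ring the calculation shows a bond order of 0.27 for N4-C7 at the transition state and a bond order of 0.51 for N6-C1. Within the azide chain there are a bond order of 1.46 for N4-N9 and a bond order of 2.04 for N9-N6. The carbon-carbon bond of partner B shows a bond order of 1.35 for C7-C1. N4-C7 stands at 29% of its change in bond order, and N6-C1 stands at 51% of its change in bond order. N4-C7 makes up 22% of the stretching of the two forming bonds in the imaginary mode, and N6-C1 makes up 78% of the stretching of the two forming bonds in the imaginary mode. On average the two forming bonds stand at 40% of their change in bond order at the transition state. As for the place of the saddle point along the path, the blind forecast that the transition state would be early holds: the transition state is early.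

What does the climb cost, and what does it pay for? Between the frontier orbitals of the separated partners, the gap from the HOMO of partner A to the LUMO of partner B at B3LYP-D3(BJ)/def2-SVP, 4.9 eV, is smaller than the gap from the HOMO of partner B to the LUMO of partner A at B3LYP-D3(BJ)/def2-SVP, 7.1 eV. Energies are given in electronic energy at ωB97M-V/def2-TZVP//B3LYP-D3(BJ)/def2-SVP in the gas phase and a barrier is counted from the separated molecules, unless something else is named. Over the whole step the calculation gives a reaction energy of -20.9 kcal/mol in electronic energy between the separate, relaxed molecules of the two sides at ωB97M-V/def2-TZVP//B3LYP-D3(BJ)/def2-SVP in the gas phase. For the distortion of the two partners, the electronic distortion energy of partner B at B3LYP-D3(BJ)/def2-SVP in the gas phase, 10.2 kcal/mol, is smaller than that of partner A, 23.4 kcal/mol. Against this stands an electronic interaction energy of -20.5 kcal/mol between the two distorted partners at the transition state at B3LYP-D3(BJ)/def2-SVP in the gas phase. The calculation supplies two figures for the climb. One is a barrier of 13.2 kcal/mol in electronic energy above the separated molecules at B3LYP-D3(BJ)/def2-SVP in the gas phase. The other is a barrier of 19.4 kcal/mol in electronic energy above the separated molecules at ωB97M-V/def2-TZVP//B3LYP-D3(BJ)/def2-SVP in the gas phase. The blind forecast of 13.0 kcal/mol for the barrier in electronic energy above the separated molecules at ωB97M-V/def2-TZVP//B3LYP-D3(BJ)/def2-SVP in the gas phase proved 6.4 kcal/mol too low.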